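`C[CH:8]([O:2]O)[CH:1](O)[CH3:6]`

Take the two neighbouring carbons C1 and C8 in `C[CH:8]([O:2]O)[CH:1](O)[CH3:6]>>C[CH:8]([CH3:6])[CH:1](O)[O:2]O`: C1 carries a hydroxy group, a methyl group labelled C6 and one hydrogen, and C8 carries a hydroperoxy group attached through O2, a second methyl group and one hydrogen. This step is classed by the bonds that change in it: a carbon-carbon bond forms, a carbon-oxygen bond forms, a carbon-carbon bond breaks and a carbon-oxygen bond breaks; the other members are steps that start from one molecule, taken from two public data sets and computed anew, that share this pattern. Membership goes by the changing bonds and by which of them share an atom, not by what else the molecule bears; the largest member has 10 non-hydrogen atoms.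

What is the reactant, then, as you see it drawn? It is a neutral open chain of four carbons, with a methyl group at each end and an oxygen group on each of the two inner carbons, C1 and C8. O2 is the oxygen bonded to carbon, and it carries the outer oxygen with its hydrogen. Which bonds change? Look at the carbon C6 of the methyl group: C1-C6 breaks and C8-C6 forms. Now look at O2, which makes the opposite exchange in the same step: C8-O2 breaks and C1-O2 forms. And the saddle point? There the reacting atoms form a ring of four atoms. What is new in the product, `C[CH:8]([CH3:6])[CH:1](O)[O:2]O`? C8 now bears two methyl groups and no oxygen, which gives a branched carbon skeleton, and C1 bears both oxygen groups, the hydroxy group and the hydroperoxy group, on one carbon.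

The geometries come from B3LYP-D3(BJ)/def2-SVP; the barriers, electronic energies in the gas phase, count from the minimum at the reactant end of the path. At B3LYP-D3(BJ)/def2-SVP this step's barrier is 85.0 kcal/mol, at ωB97M-V/def2-TZVP 86.7 kcal/mol: a move by +1.7 kcal/mol. Over 95 steps of the class, computed alike, that change has a median of +4.9 kcal/mol; its middle eight tenths run from +1.5 kcal/mol to +8.1 kcal/mol: this step lies inside that span. For a next step computed alike expect the barrier at ωB97M-V/def2-TZVP within 3.4 kcal/mol of its barrier at B3LYP-D3(BJ)/def2-SVP plus the class's median: of the steps counted, eight of ten or more bear that out. This step's own barriers, 85.0 kcal/mol at B3LYP-D3(BJ)/def2-SVP and 86.7 kcal/mol at ωB97M-V/def2-TZVP, differ by 1.7 kcal/mol; with the median added the sum reads 89.9 kcal/mol and misses by 3.2 kcal/mol: within the allowance; on this step the median added makes the miss larger, not smaller. This step is itself among the 95 steps counted.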